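Start with the ring, and ask what hangs on it, atom by atom, in this reaction: `CC(C)C[C:7]1=[C:2](C)[CH2:8][O:4][C:5](=O)[CH2:1]1>>CC(C)C[C:7]([C:2](C)=[CH2:8])=[CH2:1].O=[C:5]=[O:4]`. The step drawn here, read from left to right, is a retro-hetero-Diels-Alder loss of carbon dioxide from a 3,6-dihydro-2-pyranone to a diene.

What do you have on the left? The reactant `C[C:2]1=[C:7](CC(C)C)[CH2:1][C:5](=O)[O:4][CH2:8]1` is a ring of six atoms; walk round it and you meet C7, C2, C8, O4, C5 and C1, and C1 closes back onto C7. Which groups sit where? C7 carries an isobutyl group and C2 carries a methyl group. These two carbons share the ring's double bond, so neither of them bears a hydrogen. C8 is a methylene group, bonded to C2 on one side and to the ring oxygen O4 on the other. C1 is a methylene group as well, and it lies between C7 and the carbonyl carbon C5. C5 holds a doubly bonded oxygen outside the ring and a single bond to O4, so the ester group of the ring is built from C5, O4 and that outer oxygen. The outer oxygen carries no label, and you see it doubly bonded to C5 on both sides of the arrow.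

Now, what happens to these atoms? Two bonds break: C1-C5 and C8-O4. Look at where they stand: they are the two ring bonds on either side of the O4-C5 link, so the ring opens and falls into two molecules. One piece is C5 with its two oxygens. O4-C5 rises to a double bond, and you get carbon dioxide, `O=C=O`. The other piece is the chain of four carbons C1, C7, C2 and C8. C1-C7 rises to a double bond. C2-C8 rises to a double bond. C7-C2 drops to a single bond. That gives the diene `[CH2:8]=[C:2](C)[C:7](=[CH2:1])CC(C)C`. What becomes of the groups? The isobutyl group stays on C7 and the methyl group stays on C2, while C1 and C8 become the methylene ends of the diene, each with its two hydrogens. No hydrogen moves anywhere in the step.

So how far have the two breaking bonds come at the saddle point of this step, and where does that stand among the steps of its class?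

At B3LYP-D3(BJ)/def2-SVP in the gas phase: electronic energies, counted from the minimum at the reactant end of the path; a bond's progress is the share made of its change in Wiberg bond order between the path's two ends. The barrier comes to 38.8 kcal/mol, the reaction energy to -0.1 kcal/mol. The saddle point in numbers: C1-C5 1.74 Å (bond order 0.64) and C8-O4 2.21 Å (bond order 0.27). The 409 steps of its class, computed alike, have a median of 53% for how far the two breaking bonds have come at the saddle point, and eight of ten lie between 50% and 56%; here it is 52% on the mean: this step lies inside that span. Halved at the median of their reaction energies, -0.4 kcal/mol, these steps show a median of 53% at the saddle points of the half with the lower reaction energies and of 54% in the other half: within a point of each other: in this class the two halves do not part; this step is of the half with the higher reaction energies. The 87 classes computed alike, cut in three by their median reaction energies: in the most downhill third (-107.9 kcal/mol to -31.5 kcal/mol) the classes' saddle points lie at a median of 27%, in the middle third at 39%, in the third at the uphill end (-9.5 kcal/mol to +39.7 kcal/mol) at 51%; this step's class, at -0.4 kcal/mol, is of the last third; for related steps textbooks know this direction, the more downhill the earlier the saddle point, as the Hammond postulate. In 0 of every 100 steps of this step's class the bond that stands in C1-C5's place is further along at the saddle point than the one in C8-O4's, in 100 the other way round; in 0 the two are level or no call can be made; in this step C8-O4 is the further along. Eight of ten or more of the steps of this step's class keep within 3 points of its median; allow for as much on a next step of the class.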